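`Cl[C:3]#[N+:1][N-:5]c1ccccc1.C=CC[CH:4]=[CH2:9]`

One group separates these two reactions: on C4, the allyl member carries a three-carbon chain ending in a second carbon-carbon double bond, and the cyclopropyl member carries a three-membered ring. The allyl member is drawn as `Cl[C:3]#[N+:1][N-:5]c1ccccc1.C=CC[CH:4]=[CH2:9]>>C=CC[C@H:4]1[C:3](Cl)=[N:1][N:5](c2ccccc2)[CH2:9]1`, and the cyclopropyl member as `Cl[C:3]#[N+:1][N-:5]c1ccccc1.C1CC1[CH:4]=[CH2:9]>>Cl[C:3]1=[N:1][N:5](c2ccccc2)[CH2:9][C@@H:4]1C1CC1`. Everything else is shared, including the reaction partner `Cl[C:3]#[N+:1][N-:5]c1ccccc1`, with its chlorine on C3 and its phenyl ring on N5. Two bonds form, C3-C4 and N5-C9. The product holds a new five-membered ring. The varied group sits directly on C4, an atom that gains a bond, and one atom away from C9, which gains the other.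

What has to be known? Does a change at this position touch the barrier at all, and by how much? Does it show in C3-C4, in N5-C9, in both, or in neither? And does it reach the energy of the finished ring?

Barriers need a common footing: what follows is electronic energy at ωB97M-V/def2-TZVP on geometries from B3LYP-D3(BJ)/def2-SVP in the gas phase, with each barrier counted from the separated molecules, wherever nothing else is named. The allyl member has a 3.2 kcal/mol barrier in electronic energy above the separated molecules at ωB97M-V/def2-TZVP//B3LYP-D3(BJ)/def2-SVP in the gas phase for the allyl member. The cyclopropyl member has a 4.2 kcal/mol barrier in electronic energy above the separated molecules at ωB97M-V/def2-TZVP//B3LYP-D3(BJ)/def2-SVP in the gas phase for the cyclopropyl member. Placed side by side, the barrier in electronic energy above the separated molecules at ωB97M-V/def2-TZVP//B3LYP-D3(BJ)/def2-SVP in the gas phase of the allyl member lies 1.1 kcal/mol below that of the cyclopropyl member.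

An energy gives no structure, and the transition states have to be inspected on their own. The group stands on C4. The bond to ask about is C3-C4, with N5-C9 beside it in the same structure. How long are these two bonds at the saddle point? The allyl member shows lengths of 2.39 Å for C3-C4 and 2.54 Å for N5-C9 at the transition state of the allyl member. The cyclopropyl member shows lengths of 2.38 Å for C3-C4 and 2.49 Å for N5-C9 at the transition state of the cyclopropyl member. Setting the values for the bond at C9 directly against each other, N5-C9 at the transition state of the allyl member, 2.54 Å, is longer than that bond at the transition state of the cyclopropyl member, 2.49 Å.

Length is one measure and bond order another, and by bond order is meant the Wiberg bond order in the IAO basis, at B3LYP-D3(BJ)/def2-SVP. Do the distance at C3-C4 and the shares of change in bond order part the two members? The two members are about the same in the C3-C4 distance, the share of its change in bond order that C3-C4 has made and the share of its change in bond order that N5-C9 has made, all at the transition state. How far along the path do the two saddle points stand? The transition state is early in both members.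

Where does each reaction end, once the ring is complete? The reaction energy in electronic energy between the separate, relaxed molecules of the two sides at ωB97M-V/def2-TZVP//B3LYP-D3(BJ)/def2-SVP in the gas phase for the cyclopropyl member, -75.9 kcal/mol, is higher than that for the allyl member, -77.6 kcal/mol. A careful reader has one check left: does the method that supplied the geometries give the same barriers? The barrier in electronic energy above the separated molecules at B3LYP-D3(BJ)/def2-SVP in the gas phase for the allyl member, -1.3 kcal/mol, is lower than that for the cyclopropyl member, 0.1 kcal/mol.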